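`C[CH:1]1[C:3](=O)[NH:5][CH:2]1N`

How high is the barrier for this four-membered ring to come apart, and what margin do I keep on a further step of the same sort?

Start with the ring of atoms in which the bonds change: C1, C3, N5 and C2, a ring of four in the reactant as drawn. The reaction as drawn is `C[CH:1]1[C:3](=O)[NH:5][CH:2]1N>>[H]/[N:5]=[CH:2]/N.C[CH:1]=[C:3]=O`.

In this step, as in every member of its class, a carbon-carbon bond breaks, a carbon-nitrogen bond breaks, a carbon-carbon single bond becomes a double bond and a carbon-nitrogen single bond becomes a double bond; the members are steps that start from one molecule, all from two public data sets and recomputed here. For the class it counts which bonds change and which of them share an atom, nothing else in the molecule; no member has more than 9 non-hydrogen atoms.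

Let us read the reactant slowly. It is `C[CH:1]1[C:3](=O)[NH:5][CH:2]1N`, a four-membered cyclic amide. C3 is the carbonyl carbon, double-bonded to its oxygen and joined to C1 and N5. N5 is the ring nitrogen, and it bears one hydrogen. C2 is joined to N5 and bears a hydrogen and an amino group outside the ring. C1 is joined to C2 and bears a hydrogen and a methyl group. Two ring bonds break, C2-C1 and N5-C3, and these two share no atom. C1-C3 rises to a double bond in `C[CH:1]=[C:3]=O`, methylketene, where C1 bears the methyl group and a hydrogen and C3 bears its oxygen. C2-N5 rises to a double bond in `[H]/[N:5]=[CH:2]/N`, formamidine, where C2 bears the amino group and a hydrogen and N5 bears its hydrogen.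

In this class one molecule passes through the saddle point; its barriers here are measured from the minimum at the reactant end of the path, at B3LYP-D3(BJ)/def2-SVP, gas phase, on that level's own geometries and harmonic frequencies. To the electronic barrier is added the change in zero-point energy, the energy that a molecule's vibrations keep even at absolute zero. With zero-point energy the barrier of this step reads 45.6 kcal/mol, in electronic energy 48.1 kcal/mol: they differ by the correction, -2.5 kcal/mol. The class is counted over 77 steps: their median correction is -3.1 kcal/mol, and four in five of them fall between -3.9 kcal/mol and -1.9 kcal/mol; the step told here lies inside that range. With only the electronic barrier of a further step in hand: take off 3.1 kcal/mol, keep 1.2 kcal/mol as margin; at least four of five counted steps lay inside. For this step the median correction gives 45.0 kcal/mol, the computed barrier 45.6 kcal/mol: a gap of 0.6 kcal/mol, inside the margin.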